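In `CS[C:1](=[S:2])[O:5][c:8]1ccccc1C(C)C>>CS[C:1]([S:2][c:8]1ccccc1C(C)C)=[O:5]`, the bond to make is C8-S2 and the bond to break is C8-O5. As drawn, from left to right, this step is a 1,3 shift of an aryl group from oxygen to sulfur in O-aryl thiono compounds. The two molecules have the same atoms, so they are isomers. The left-hand molecule is a thiocarbonyl compound. Its C1 carries a methylthio group, a double bond to S2 and a single bond to O5. The methylthio sulfur is a separate atom from S2, and it bonds to C1 and to a methyl carbon. O5 links C1 to the ring carbon C8, and S2 has no other partner. The ring is a six-membered carbon ring with one isopropyl group on it. C8 has two ring neighbours: one bears that isopropyl group, the other a hydrogen. The right-hand molecule is a carbonyl compound. Its C1 carries the methylthio group, a double bond to O5 and a single bond to S2. S2 links C1 to C8, and O5 has no other partner. O5-C1 rises to a double bond. C1-S2 drops to a single bond. The two levels differ in how the energy is computed, not in the structures: the geometries are those of B3LYP-D3(BJ)/def2-SVP; by reaction energy is meant the difference between the reactant and the product, each at its lowest located minimum; electronic energies in the gas phase are used throughout. This step's reaction energy is -12.4 kcal/mol at M06-2X/def2-TZVP and -13.9 kcal/mol at ωB97M-V/def2-TZVP: a shift of -1.5 kcal/mol. In this class, with 253 steps counted, shifts run from -1.5 kcal/mol to -1.1 kcal/mol in eight cases of ten, with a median of -1.2 kcal/mol; this step is among those counted and lies at the lower end of that span. Given a further step of the class, the estimate of the reaction energy at ωB97M-V/def2-TZVP is the value at M06-2X/def2-TZVP less 1.2 kcal/mol, give or take 0.3 kcal/mol (how far that span reaches from its median); that margin is on the change of level alone. For this step the rule yields -12.4 kcal/mol less 1.2 kcal/mol, that is -13.6 kcal/mol; at ωB97M-V/def2-TZVP the calculation gives -13.9 kcal/mol, a gap of 0.3 kcal/mol, inside the margin; if the 1.2 kcal/mol is left out, the gap comes to 1.5 kcal/mol.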